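What changes between the two sides of `C[C:1]1(C)[S:8][CH:3]=[CH:5][CH:2]=[C:7]1c1cccc(C#N)c1>>C[C:1](C)=[C:7](c1cccc(C#N)c1)/[CH:2]=[CH:5]\[CH:3]=[S:8]`, and what margin belongs on a further step of its class?

C1 carries two methyl groups, and its neighbour C7 carries a phenyl ring with a cyano group in the meta position. The other reacting atom, S8, is bonded to C1 and C3 and carries no further group.

The step drawn here, read from left to right, is a six-electron ring opening of a 2H-thiopyran, in which the bond from sulfur to the saturated ring carbon breaks, to an open-chain thiocarbonyl compound with a cis middle double bond.

The reactant is a six-membered ring of one sulfur atom and five carbon atoms. Read round the ring from sulfur, S8 is singly bonded to C3, C3 is double-bonded to C5, C5 is singly bonded to C2, C2 is double-bonded to C7, and C7 is singly bonded to C1, with S8-C1 closing the ring. C3, C5 and C2 each bear one hydrogen atom, and C1 and C7 bear none.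

The product is an open chain that runs S8, C3, C5, C2, C7, C1, with sulfur at one end and the carbon with the two methyl groups at the other. S8-C1 breaks, and no bond forms between atoms that were apart in the reactant. S8-C3, C1-C7 and C2-C5 each rise to a double bond. C7-C2 and C5-C3 each drop to a single bond. C7 and C3 stand on the same side of the C2-C5 double bond.

By reaction energy is meant the difference between the reactant and the product, each at its lowest located minimum; the two levels differ in how the energy is computed, not in the structures: the geometries are those of B3LYP-D3(BJ)/def2-SVP; the comparison is of electronic energies in the gas phase.

The reaction energy of this step is 17.9 kcal/mol at M06-2X/def2-TZVP, 19.4 kcal/mol at ωB97M-V/def2-TZVP: a shift of +1.5 kcal/mol.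

Among the 290 steps counted for this class, the median shift is +1.4 kcal/mol, with eight of ten between +0.8 kcal/mol and +1.7 kcal/mol; this step is among those counted and lies inside that span.

For a further step of this class, add 1.4 kcal/mol to the value at M06-2X/def2-TZVP, and the result estimates that step's reaction energy at ωB97M-V/def2-TZVP, with a margin of 0.6 kcal/mol, that span's farthest reach from its median; what the margin covers is the shift's spread among the counted steps, not the error of either level.

For this step the rule yields 17.9 kcal/mol plus 1.4 kcal/mol, that is 19.3 kcal/mol, against 19.4 kcal/mol at ωB97M-V/def2-TZVP, a gap of 0.1 kcal/mol, inside the margin.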